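`C[Si](C)(C)C[C:3]1=[CH:4][C@H:8]2O[C@@H:5]1[CH:1]=[CH:9]2`

A trimethylsilylmethyl group sits on C3, hydrogen sits on C4, and the bridging oxygen joins C5 and C8 in the step `C[Si](C)(C)C[C:3]1=[CH:4][C@H:8]2O[C@@H:5]1[CH:1]=[CH:9]2>>C[Si](C)(C)C[C:3]#[CH:4].o1[cH:8][cH:9][cH:1][cH:5]1`. The step drawn here, read from left to right, is a retro-Diels-Alder loss of an alkyne from a 7-oxanorbornadiene to a furan.

The reactant is a bicyclic molecule with two bridgehead carbons, C5 and C8, each bearing one hydrogen. Three bridges link them: the oxygen atom alone, the pair C3 and C4 joined by a double bond, and the pair C1 and C9 joined by another double bond. C5 is bonded to C3 and C1, and C8 is bonded to C4 and C9. The six carbons make up a six-membered ring, and the oxygen spans it from C5 to C8, so the skeleton also contains two five-membered rings that share this oxygen. C1 and C9 each bear one hydrogen. The one substituent in the molecule is on C3: a methylene carbon attached to a silicon atom, which carries three methyl groups. The silicon is therefore one atom removed from the ring. The two alkene bridges differ as drawn, and so do the bonds to the bridgeheads: C5-C3 ends at the carbon with the side chain, while C8-C4 ends at the carbon with hydrogen.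

In this step, two bonds break, C8-C4 and C5-C3, and none forms. One molecule becomes two. C3-C4 rises to a triple bond, leaving C3 with the side chain and C4 as the alkyne end with its hydrogen. In the other fragment, C8-C9 and C1-C5 each rise to a double bond and C9-C1 drops to a single bond, which gives the five-membered furan ring with the oxygen between C5 and C8.

B3LYP-D3(BJ)/def2-SVP, gas phase, for energies, geometries and harmonic frequencies alike; in this class one molecule passes through the saddle point, and both barriers count from the reactant at its lowest located minimum. The energy that vibrations keep at absolute zero, the zero-point energy, differs between starting point and saddle point: that difference is added. This reaction's barrier: 35.4 kcal/mol in electronic energy, 32.8 kcal/mol with zero-point energy; the correction is -2.6 kcal/mol. 196 reactions of the class are counted: their median correction is -2.9 kcal/mol, and four of five run from -3.4 kcal/mol to -2.3 kcal/mol. Among these reactions a correction of -2.9 kcal/mol brought the electronic barrier to the one with zero-point energy, within a margin of 0.6 kcal/mol, in at least four cases in five. 35.4 kcal/mol less 2.9 kcal/mol leaves 32.5 kcal/mol; computed: 32.8 kcal/mol; the gap, 0.3 kcal/mol, lies inside the margin.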